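Take the drawing and read it with me, class: `CC(C)(OC(F)(F)F)[C:4]#[CH:8].C[B:5](Cl)[Cl:6]>>CC(C)(OC(F)(F)F)/[C:4](=[CH:8]/[B:5](C)Cl)[Cl:6]`. What sits on the reacting atoms? C8 is the end of the alkyne and carries a hydrogen. C4, its neighbour, is bonded to a carbon that bears two methyl groups and an oxygen, and that oxygen carries a trifluoromethyl group. B5 carries a methyl group and two chlorines, and one of those chlorines is Cl6.

As drawn, from left to right, this step is a haloboration of an alkyne, boron and the halogen adding to one side over four centres.

Partner A is `[CH:8]#[C:4]C(C)(C)OC(F)(F)F`, which bears C4 and C8, and partner B is `C[B:5](Cl)[Cl:6]`, which bears B5 and Cl6.

What has to change? C8-B5 forms, C4-Cl6 forms and B5-Cl6 breaks. C8-C4 is drawn triple on the left and double on the right. You now have three questions to carry along. Do the two new bonds grow at one pace, or does one run ahead? Does the chlorine leave boron while it is still out of reach of C4? And which partner hands electrons to which?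

Go to the saddle point, which has a single imaginary frequency of 243i cm-1. The optimised structure there has lengths of 1.71 Å for C8-B5 and 2.53 Å for C4-Cl6 and 1.95 Å for B5-Cl6 at the transition state. For the bond that breaks, the starting point is B5-Cl6 at 1.77 Å at the reactant end of the path.

Lengths alone compare badly across different pairs of atoms, so turn to bond orders. The bond orders are of Wiberg's kind, in the IAO basis and the charges are IAO charges, at B3LYP-D3(BJ)/def2-SVP. How far has each bond come? C8-B5 stands at 60% of its change in bond order at the transition state. C4-Cl6 stands at 17% of its change in bond order, and B5-Cl6 stands at 34% of its change in bond order. At the transition state, C4-Cl6 is less advanced than C8-B5, because the bond order of C8-B5 at the transition state, 0.64, is larger than that of C4-Cl6, 0.18. Where does this put the saddle point between the two ends? On average the three forming and breaking bonds stand at 37% of their change in bond order at the transition state, and the saddle point is early.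

Now the electrons. Which way do they go? Partner A has given up 0.32 e of charge at the transition state, and partner B has taken up 0.32 e of charge at the transition state. At C4, the carbon that receives the chlorine, the path starts with a charge of -0.04 e on C4 at the reactant end of the path and then passes through a charge of 0.18 e on C4 at the transition state. Cl6 starts with a charge of -0.07 e on Cl6 at the reactant end of the path and then carries a charge of -0.21 e on Cl6 at the transition state. How do the frontier orbitals of the separate molecules line up? The gap from the HOMO of partner A to the LUMO of partner B at B3LYP-D3(BJ)/def2-SVP, 6.7 eV, is smaller than the gap from the HOMO of partner B to the LUMO of partner A at B3LYP-D3(BJ)/def2-SVP, 8.7 eV.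

How high is the pass? The level is ωB97X-D/def2-TZVP//B3LYP-D3(BJ)/def2-SVP in the gas phase, the energies are given in free energy (harmonic, 1 atm) and a barrier is counted from the separated molecules, unless something else is named. For this saddle point the calculation gives a barrier that comes to 31.8 kcal/mol in free energy (harmonic, 1 atm) above the separated molecules at ωB97X-D/def2-TZVP//B3LYP-D3(BJ)/def2-SVP in the gas phase.

What does it cost, in electronic energy, to bend each partner into shape? The electronic distortion energy of partner B at B3LYP-D3(BJ)/def2-SVP in the gas phase, 25.6 kcal/mol, is larger than that of partner A, 15.7 kcal/mol. And what comes back from the contact between them? The 15.7 kcal/mol of electronic energy to distort partner A, the 25.6 kcal/mol of electronic energy to distort partner B and the electronic interaction energy of -29.5 kcal/mol between them add up to the barrier of 11.8 kcal/mol in electronic energy above the separated molecules at B3LYP-D3(BJ)/def2-SVP in the gas phase.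

Where does the step end, in free energy? You finish with a reaction energy that comes to -2.2 kcal/mol in free energy (harmonic, 1 atm) between the separate, relaxed molecules of the two sides at ωB97X-D/def2-TZVP//B3LYP-D3(BJ)/def2-SVP in the gas phase.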